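Rings first: compound P, `c1(-c2[nH]c3ncc[c:4](c3[n:6]2)[C:2]([NH:3][c:5]2c(ccnc2)C)=[O:1])ccc(cc1)OC`, strings a methoxyphenyl ring onto an imidazole fused to a pyridine, and C4 of that pyridine carries the carbonyl carbon C2, whose N3 holds a methylpyridine through C5. Compound Q, `c1(ccc([C@H]2N(CCN(C)C2=O)C)cc1)Nc1nc(-c2c(Cl)[c:8]([NH:12][C:11](=[O:9])[c:10]3sc4c(c3)CCCC4)ccc2)cn(C)c1=O`, runs from a piperazinone through a phenyl ring and an amine link to a pyrazinone, then on to a chlorophenyl ring, whose C8 holds N12; C11 joins N12 to C10 of a thiophene fused to a saturated carbon ring.

Each shows a turn about the bond from carbon to nitrogen of an N-aryl amide. In both drawings the amide nitrogen sits on an aromatic ring and carries one hydrogen, and the carbonyl carbon sits on a second aromatic ring. The neighbours are where they part. Compound P has a methyl group on the ring carbon beside C5, and N6 of the imidazole on the ring carbon beside C4. Compound Q has a chlorine on the ring carbon beside C8, and the thiophene sulfur bonded to C10.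

The structures and energies were produced by the neural network potential OrbMol v2. Begin with the pyridine amide, and keep an eye on H3 and N6. The side of O1 of compound P is held by C5 in the first minimum and by H3 in the second minimum. At the saddle point C2-N3 of compound P comes to 1.44 Å; it is 1.36 Å in the first minimum and 1.37 Å in the second minimum. In the first minimum H3···N6 of compound P is 2.0 Å, at the saddle point 2.4 Å, in the second minimum 4.0 Å. C4-C2 of compound P turns as well on the way, and N3-C5 of compound P turns as well on the way.

The potential was built to copy ωB97M-V in def2-TZVPD. Now turn to the thiophene amide, where the chlorophenyl ring swings about the axis. C8 and H12 of compound Q trade places: C8 is on the side of O9 in the first minimum, H12 in the second minimum. At the transition state both groups on N12 of compound Q lean toward O9, one on each face of the carbonyl plane. The torsion O9-C11-N12-H12 of compound Q moves from about 170° through 69° at the saddle to about 10°, and the torsion angle O9-C11-N12-C8 of compound Q moves from about 0° through -64° in the transition state to about -155°. In the first minimum C11-N12 of compound Q is 1.37 Å, at the transition state 1.45 Å, in the second minimum 1.38 Å. At the transition state the angle sum at N12 of compound Q comes to about 345°; it is 360° in the first minimum and 359° in the second minimum. C11-O9 of compound Q reads 1.20 Å at the saddle point, against 1.22 Å in the first minimum and 1.22 Å in the second minimum. C11-C10 of compound Q is 1.48 Å in the first minimum, 1.46 Å at the saddle point and 1.48 Å in the second minimum. A turn about C8-N12 of compound Q comes with the motion, and C11-C10 of compound Q turns as well on the way.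

Counting starts at the first minimum, in gas-phase electronic energy. The calculation returns a climb of 17.8 kcal/mol to the saddle point for compound P and a 12.3 kcal/mol barrier for compound Q. A single starting conformer stands behind each barrier. The step of compound P ends 5.4 kcal/mol above its start, and counted from the start, the final form of compound Q is 4.5 kcal/mol higher. Each molecule has one located transition state here, and more may exist. That leaves 7.8 kcal/mol for the reverse step of compound Q. The barrier of compound P is 5.5 kcal/mol higher than that of compound Q. Keep both drawings beside these figures when you read the pair. These molecules differ in more than the groups next to the axis.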